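Reading `[OH:3][C@@H](/C=C/C(=O)CCc1ccccc1)Cc1ccccc1.CC(C)[C:9]([n+:6]1ccc(N2CCCC2)cc1)=O.CC(C(=O)[O-:4])C>>c1cccc(c1)CCC(/C=C/[C@@H](Cc1ccccc1)[O:3][C:9](C(C)C)=O)=O.C(C(=O)[OH:4])(C)C.c1(cc[n:6]cc1)N1CCCC1`, the bonds to make are O3-C9 and H3-O4, and the bonds to break are C9-N6 and O3-H3. What happens here is an acyl transfer from an acyl pyridinium ion to an alcohol, with a carboxylate taking the proton.

What stands on and next to these atoms? O3 and H3 make up the hydroxyl group of the substrate, on a carbon that also bears a benzyl group and a carbon-carbon double bond joined to a ketone carbonyl. C9 is the carbonyl carbon of the isobutyryl group, bonded to N6, the positively charged ring nitrogen of the isobutyryl pyrrolidinopyridinium. A pyrrolidine ring stands on the ring carbon opposite N6. O4 is an oxygen of the isobutyrate, which carries the negative charge.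

What lengths do the breaking bonds have to begin with? The optimised structure shows C9-N6 at 1.47 Å at the start of the path and an O3-H3 distance of 1.00 Å at the start of the path.

How close do O3 and C9 stand at the transition state, where does H3 stand between O3 and O4, and how long is C9-N6? The calculation has lengths of 1.83 Å for O3-C9 and 1.21 Å for H3-O4 and 1.56 Å for C9-N6 and 1.20 Å for O3-H3 in the transition structure.

Here the bond orders are of Wiberg's kind, taken from GFN2-xTB. What does each bond carry at that saddle point? The new bonds show an O3-C9 bond order of 0.42 in the transition structure and an H3-O4 bond order of 0.42. Beside them stand a C9-N6 bond order of 0.78 and an O3-H3 bond order of 0.41.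

What do the new bonds measure in the finished molecules? The ester carries O3-C9 of length 1.37 Å at the end of the path, and the acid carries an H3-O4 length of 0.98 Å at the path's end. In the products N6 is a neutral ring nitrogen, and the ketone and the double bond of the substrate are drawn unchanged.

The energies come next, and the setting: gas-phase electronic energy, with barriers counted from the starting minimum; at the reactant end the molecules lie together as a single complex. The source of energies and geometries is the neural network potential OrbMol v2. The potential approximates ωB97M-V with def2-TZVPD. A small network trained on like steps at the potential's target DFT level corrected each electronic energy.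

How high does the barrier lie? This step has a barrier that comes to 10.3 kcal/mol. The start is one located arrangement of the partners, in one conformer, which need not be the lowest.

And where does the step finish? In the calculation it comes out with an energy of reaction of -13.8 kcal/mol between the path's two minima, with the products together as one complex. The electronic energies hold no zero-point energy, and a hydrogen moves in this step. At the end of this path the pyridine has left the carbon; a shallow tetrahedral adduct on the way is not ruled out at the reference level.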